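`c1nc(nc2N(C)C(=O)N(c3c(C)ccc([c:6]3)N(C[CH:1]=[CH2:8])C(=O)c3cccc(C(F)(F)F)c3)Cc21)Nc1ccc(C)c(c1)C`

A: C1-C6 has to form in `c1nc(nc2N(C)C(=O)N(c3c(C)ccc([c:6]3)N(C[CH:1]=[CH2:8])C(=O)c3cccc(C(F)(F)F)c3)Cc21)Nc1ccc(C)c(c1)C>>c12c(nc(nc1)Nc1ccc(c(C)c1)C)N(C(=O)N(C2)c1c(C)ccc2[c:6]1[C@H:1]([CH2:8])CN2C(=O)c1cc(ccc1)C(F)(F)F)C`, and no bond has to break. C8-C1 falls to a single bond. In the product, C8 is a methylene carbon that carries the radical and hangs on C1.

B: Which groups stand next to the reacting atoms?

A: C6 is the radical carbon of the aryl ring. One of its ring neighbours bears the amide nitrogen, and the other bears a nitrogen of the cyclic urea. The amide nitrogen holds the allyl group, with C1 as the inner alkene carbon and C8 as the terminal one, and also a benzoyl group bearing a trifluoromethyl group.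

A: Read left to right, the step is a five-membered ring closure by an aryl radical on an allyl group.

B: The new bond joins C6 to C1, so C8 stands outside the new ring. How close are C1 and C6 at the saddle point?

A: The optimised structure shows C1-C6 of length 2.36 Å at the saddle point, against a C1-C6 distance of 1.52 Å at the path's product end.

B: And what of the alkene bond, C8-C1?

A: That bond shows C8-C1 measuring 1.32 Å at the reactant end of the path, a C8-C1 distance of 1.34 Å at the saddle point and a C8-C1 distance of 1.48 Å at the end of the path.

B: Then the energies. What convention do they follow?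

A: For the energies, values are gas-phase electronic energy, counted from the path's first minimum. The source of both energies and geometries is a neural network potential, OrbMol v2.

B: How high is the climb to this ring closure?

A: The calculation yields a barrier of 2.1 kcal/mol. The path was followed from one initial conformer.

B: And where does the step finish?

A: The ring closure comes out with a -36.1 kcal/mol reaction energy between the two end minima. The potential imitates ωB97M-V/def2-TZVPD.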